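What could the forecaster see? It had the structures, the bonds that change, the level and the medium, and it had no number of the calculation. The step as drawn is `FC(F)(F)[C:9]1=[C:7](c2ccc(Cl)cc2)[C@H:4]2CC[C@@H:6]1[C:5]2=[O:3]>>[O+:3]#[C-:5].FC(F)(F)[C:9]1=[CH:6]CC[CH:4]=[C:7]1c1ccc(Cl)cc1`. As drawn, from left to right, this step is a cheletropic loss of carbon monoxide from a cyclic ketone to a diene.

In the reactant the carbonyl carbon C5 bridges C4 and C6. The other two bridges are a saturated two-carbon chain and the double bond between C7 and C9. C7 carries the chlorophenyl group and C9 the trifluoromethyl group. C4-C5 and C6-C5 break, and C5 leaves with its oxygen as carbon monoxide. C4-C7 and C9-C6 rise to double bonds, C5-O3 rises to a triple bond, C7-C9 drops to a single bond, and a six-membered ring remains.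

What can be reasoned from this alone? The forecaster judged the loss of carbon monoxide strongly exothermic, so the transition state should sit early. The forecaster argued, mistakenly, that the aryl group on C7 could spread developing electron density at C4 better than the trifluoromethyl group on C9 could at C6, when in fact C7 is the middle carbon of an allyl unit and density at C4 would spread to C9, not into the aryl group. It expected C4-C5 to stretch a little beyond C6-C5. The forecaster judged the step intrinsically facile, and it expected the aryl group to ease the climb a little.

What has to be known first is how far the two breaking bonds stretch. The calculation starts the path with C4-C5 measuring 1.55 Å at the reactant end of the path and C6-C5 measuring 1.55 Å. The next structure to look at is the saddle point. It has C4-C5 measuring 2.13 Å at the transition state. The forecast of 2.15 Å for C4-C5 came out 0.02 Å too long, which counts as a hit. Its partner bond comes with C6-C5 measuring 2.09 Å. The forecast of 2.05 Å for C6-C5 came out 0.04 Å too short, which counts as a hit.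

A length alone leaves open how much of each bond has gone, so a second measure is needed. By bond order is meant the Wiberg bond order in the IAO basis, by charge the IAO charge, at B3LYP-D3(BJ)/def2-SVP. C4-C5 stands at 59% of its change in bond order at the transition state, and C6-C5 stands at 57% of its change in bond order. The bond order of C4-C5 at the transition state, 0.37, and that of C6-C5, 0.40, are about the same. What of the ring that remains? Around it stand C4-C7 with a bond order of 1.37 at the transition state, C9-C6 with a bond order of 1.36 and C7-C9 with a bond order of 1.33. The carbon that leaves shows C5-O3 with a bond order of 2.26.

Where on the path does this structure lie? The blind forecast that the transition state would be early does not hold: the saddle point is central. C4-C5 and C6-C5 are about equally far along at the transition state, with a synchronicity of 0.98 at the transition state. Along the path the bonds change in one stage. The frequencies of the saddle point give a single imaginary frequency of 474i cm-1. Of the stretching of the two breaking bonds in the imaginary mode, C4-C5 makes up 45%. For the charge on the leaving carbon, the calculation sets C5 with a charge of 0.40 e at the reactant end of the path beside C5 with a charge of 0.20 e at the transition state.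

What remains is the energy. Barriers are counted from the reactant at its lowest located minimum; unless something else is named they are given in electronic energy, in the gas phase, at ωB97M-V/def2-TZVP//B3LYP-D3(BJ)/def2-SVP. For the whole step the calculation has a reaction energy of 8.2 kcal/mol in electronic energy between the separate, relaxed molecules of the two sides at ωB97M-V/def2-TZVP//B3LYP-D3(BJ)/def2-SVP in the gas phase. The forecast that the step would be strongly exothermic does not hold at this level: it is uphill in electronic energy. To get across the saddle point, the molecule has to pass a barrier of 38.9 kcal/mol in electronic energy above the reactant at its lowest located minimum at ωB97M-V/def2-TZVP//B3LYP-D3(BJ)/def2-SVP in the gas phase. The blind forecast of 22.0 kcal/mol for the barrier in electronic energy above the reactant at its lowest located minimum at ωB97M-V/def2-TZVP//B3LYP-D3(BJ)/def2-SVP in the gas phase came out 16.9 kcal/mol too low.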